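What has to happen to the bonds in `C=[C:5]([C:1](C)=O)/[CH:6]=[CH:3]\O>>C=[C:5]=[CH:6][C@H:3](O)[C:1](C)=O`?

C1-C3 has to be made and C1-C5 has to be broken, and two further bonds change their order. Its class: steps of two public data sets, computed anew, in which bonds between the same elements form, break and change their order in the same pattern. Start with the reactant, an open chain with no ring in it. C5 carries three things: a terminal methylene group by a double bond, the acetyl group through its carbonyl carbon C1, and C6 by a single bond. C6 bears a hydrogen and is double-bonded to C3. C3 bears a hydrogen and a hydroxyl group, so that end of the molecule is an enol. As drawn, C5 and the hydroxyl group stand cis across that double bond. The methylene carbon, C5, C6 and C3 make a chain of four carbons with two double bonds in alternation, a diene. C1 keeps its methyl group and its carbonyl oxygen, and no hydrogen changes its place. C1 stands on C5, and C3 lies two bonds away from C5 through C6. The acetyl group therefore has to pass from C5 to C3. At the saddle point the reacting atoms C1, C3, C5 and C6 form a ring of four atoms. In the product, `C=[C:5]=[CH:6][C@H:3](O)[C:1](C)=O`, the new bond C1-C3 ties the acetyl group to C3, which now bears the hydroxyl group, a hydrogen, C6 and C1 and is a stereocentre. C3-C6 drops to a single bond. C5-C6 rises to a double bond, and C5 now stands between two double bonds as the centre of an allene, with the methylene group at one end and C6 at the other.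

Gas phase, electronic energies, barriers from the minimum at the reactant end of the path; the geometries come from B3LYP-D3(BJ)/def2-SVP. +0.2 kcal/mol: by so much this step's barrier moves from B3LYP/def2-SVP, 86.9 kcal/mol, to B3LYP-D3(BJ)/def2-SVP, 87.1 kcal/mol. For that change the class's median is -0.4 kcal/mol over 808 steps computed alike; eight of ten lie between -1.4 kcal/mol and +0.4 kcal/mol; this step lies inside that span. Between B3LYP/def2-SVP and B3LYP-D3(BJ)/def2-SVP the class's median move is small, -0.4 kcal/mol: on a next step of this class computed alike it is the allowance that counts: 1.0 kcal/mol around the barrier at B3LYP/def2-SVP with the median added, as in eight of ten or more of these steps. For this step too the sum came within the allowance: 86.5 kcal/mol, 0.6 kcal/mol from its barrier at B3LYP-D3(BJ)/def2-SVP; taken as it is, the barrier at B3LYP/def2-SVP misses that at B3LYP-D3(BJ)/def2-SVP by 0.2 kcal/mol; this step is itself among the 808 steps counted.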